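The bonds that have to be made and broken carry their atom labels in the reaction as drawn: `C[Si](C)(C)C[C:9]1=[CH:3][C@H:5](C)[N:2]=[N:8][CH2:1]1>>C[Si](C)(C)C[C:9](/[CH:3]=[CH:5]/C)=[CH2:1].[N:8]#[N:2]`. The step drawn here, read from left to right, is a retro-Diels-Alder loss of dinitrogen from a 3,6-dihydropyridazine to a diene.

Two single bonds of the ring break, C5-N2 and C1-N8, and each of them joins a ring carbon to a nitrogen. The reactant `C[C@H:5]1[CH:3]=[C:9](C[Si](C)(C)C)[CH2:1][N:8]=[N:2]1` is a six-membered ring of four carbons and two nitrogens, running C9, C3, C5, N2, N8, C1 and back to C9. N2 and N8 are joined by a double bond, and C9 and C3 by a second double bond. C1 is a ring methylene, bonded to N8 and C9. C5 carries one hydrogen and a methyl group, and it is the one stereocentre of the reactant, drawn with a defined configuration. C3 carries one hydrogen. C9 carries no hydrogen: its substituent outside the ring is a trimethylsilylmethyl group, a methylene that links C9 to a silicon atom with three methyl groups. None of the bonds to silicon changes in the step.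

Four further bonds change their order. C5-C3 rises to a double bond, C9-C1 rises to a double bond, and C3-C9 drops to a single bond. N8-N2 rises to a triple bond, and these two atoms depart as dinitrogen, `N#N`. The carbon fragment is the open-chain diene `[CH2:1]=[C:9](/[CH:3]=[CH:5]/C)C[Si](C)(C)C`: C9 now bears a terminal methylene, and C5 is an alkene carbon with its hydrogen and methyl group, drawn trans across the new double bond to C9.

Gas phase, electronic energies, barriers from the reactant at its lowest located minimum; the geometries come from B3LYP-D3(BJ)/def2-SVP. Between B3LYP/def2-SVP and B3LYP-D3(BJ)/def2-SVP this step's barrier moves by -0.5 kcal/mol: from 9.9 kcal/mol to 9.4 kcal/mol. Its class, 326 steps computed alike, has a median of -0.2 kcal/mol for that change, with eight of ten from -0.8 kcal/mol to +0.4 kcal/mol: this step lies inside that span. Between B3LYP/def2-SVP and B3LYP-D3(BJ)/def2-SVP the class's median move is small, -0.2 kcal/mol: on a next step of this class computed alike it is the allowance that counts: 0.6 kcal/mol around the barrier at B3LYP/def2-SVP with the median added, as in eight of ten or more of these steps. This step's own sum, 9.7 kcal/mol, misses its barrier at B3LYP-D3(BJ)/def2-SVP by 0.3 kcal/mol: within the allowance.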